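`[CH2:3]=[O+:4][O-:9].C[C:6](C)=[CH:8]C=O>>C[C:6]1(C)[CH2:3][O:4][O:9][C@@H:8]1C=O`

`[CH2:3]=[O+:4][O-:9].CC(=O)O[CH:8]=[C:6](C)C>>CC(=O)O[C@H:8]1[O:9][O:4][CH2:3][C:6]1(C)C`

Taken from left to right as drawn, the one reaction is a 1,3-dipolar cycloaddition of a carbonyl oxide to an alkene and so is the other.

In the formyl member and in the acetoxy member alike, the left-hand side holds the same carbonyl oxide, `[CH2:3]=[O+:4][O-:9]`, with a methylene carbon C3, a positively charged O4 and a negatively charged O9. Its partner is an alkene in which C6 carries two methyl groups and C8 carries one hydrogen and one further group: `C[C:6](C)=[CH:8]C=O` in the formyl member, `CC(=O)O[CH:8]=[C:6](C)C` in the acetoxy member. The right-hand side of each reaction is a single neutral molecule: `C[C:6]1(C)[CH2:3][O:4][O:9][C@@H:8]1C=O` in the formyl member, `CC(=O)O[C@H:8]1[O:9][O:4][CH2:3][C:6]1(C)C` in the acetoxy member. Its five-membered ring consists of C3, O4, O9, C8 and C6. In both reactions C3-C6 forms and O9-C8 forms. C3-O4 drops to a single bond and C6-C8 drops to a single bond. The formal charges on O4 and O9 are gone on the right-hand side. The one group that is changed is the further group on C8: a formyl group, bonded through its carbon, in the formyl member, and an acetoxy group, bonded through its single-bonded oxygen, in the acetoxy member. On the left-hand side this group sits on the alkene carbon C8; on the right-hand side it sits on the same atom, now the ring carbon between O9 and C6.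

The four reaction energies are electronic energies, computed for the gas phase; one definition serves both members: right-hand side less left-hand side, taken between the separate, relaxed molecules of the two sides; at neither level is a structure relaxed again: reactants and products stand as optimised at B3LYP-D3(BJ)/def2-SVP; which member has the lower, that is the more negative, reaction energy is said only for differences above 1.0 kcal/mol. The reaction energies at B3LYP-D3(BJ)/def2-SVP are -59.7 kcal/mol (the formyl member) and -69.6 kcal/mol (the acetoxy member): a difference of 9.9 kcal/mol, and the acetoxy member lies lower. At B3LYP-D3(BJ)/def2-TZVP, -53.8 kcal/mol is computed as the reaction energy of the formyl member, -62.4 kcal/mol as that of the acetoxy member: the acetoxy member is lower in reaction energy by 8.6 kcal/mol. Run the acetoxy member's reaction forwards and the formyl member's backwards, on paper: the energy of that exchange is the acetoxy member's reaction energy less the formyl member's. Between B3LYP-D3(BJ)/def2-SVP and B3LYP-D3(BJ)/def2-TZVP the shifts in reaction energy are +5.9 kcal/mol for the formyl member, +7.2 kcal/mol for the acetoxy member; that takes the difference from -9.9 kcal/mol to -8.6 kcal/mol: a change of 1.3 kcal/mol. From 175 reactions of this class 196 pairs were formed and counted: a pair's difference changes by a median of 0.4 kcal/mol, against 6.9 kcal/mol for a reaction energy alone, both as sizes; in eight pairs out of ten the change is 0.9 kcal/mol or less; a lower member can be named at B3LYP-D3(BJ)/def2-SVP in 136 pairs: at B3LYP-D3(BJ)/def2-TZVP the same member is lower in 126, the other in none, and the call is too close in 10; this pair is part of that count. In the case of one more pair from this class, take the difference as it stands at B3LYP-D3(BJ)/def2-SVP and use that value at B3LYP-D3(BJ)/def2-TZVP: eight pairs out of ten stay within 0.9 kcal/mol; the lower member stays the lower in 126 of 136 pairs that can be ranked; one reaction energy alone shifts by 6.9 kcal/mol in the median, at least double the 0.4 kcal/mol of a difference; the counts compare one setting with the other and give no verdict on either level. This pair: a change of 1.3 kcal/mol in the difference, outside the 0.9 kcal/mol that covers eight pairs in ten; at B3LYP-D3(BJ)/def2-SVP as at B3LYP-D3(BJ)/def2-TZVP, the lower reaction energy belongs to the acetoxy member.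

How often such an estimate holds was counted on some computed cases of the class; for further cases it may hold less often.

B3LYP-D3(BJ)/def2-TZVP puts the reaction energies too high: on the same geometries ωB97M-V/def2-TZVP gives -66.3 kcal/mol for the formyl member and -74.0 kcal/mol for the acetoxy member.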